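One bond has to be made and one broken in `CC(=O)c1ccc([C:4](=O)[O:8]/[CH:3]=[CH:1]\[C:2](C)=[O:6])cc1>>CC(=O)c1ccc([C:4](=O)[O:6]/[C:2](C)=[CH:1]\[CH:3]=[O:8])cc1`. O6-C4 forms. O8-C4 breaks. The step drawn here, read from left to right, is a 1,5-shift of an acyl group between the two oxygens of an enol ester of a 1,3-dicarbonyl compound. The reactant `C[C:2](=[O:6])/[CH:1]=[CH:3]\[O:8][C:4](=O)c1ccc(C(C)=O)cc1` consists of two parts joined at O8. One part is a benzene ring, a six-membered ring with two substituents para to each other: an acetyl group, whose bonds stay as drawn on both sides of the reaction, and the ester carbonyl carbon C4. Besides its bond to the ring, C4 bears a doubly bonded oxygen, and neither of these bonds changes as drawn. The other part is the chain of five atoms O8, C3, C1, C2 and O6. C3 bears a hydrogen and is singly bonded to O8 and doubly bonded to C1. C1 bears a hydrogen and is singly bonded to C2. C2 bears a methyl group and is doubly bonded to O6, which makes it a ketone carbon. Across the double bond between C3 and C1, O8 and C2 stand cis as drawn. Four further bonds change within the chain: C2-C1 rises to a double bond, C3-O8 rises to a double bond, O6-C2 drops to a single bond and C1-C3 drops to a single bond. What is new in the product `CC(=O)c1ccc([C:4](=O)[O:6]/[C:2](C)=[CH:1]\[CH:3]=[O:8])cc1` is an enol ester oxygen at O6, now bearing the acyl group, with C2 holding its methyl group and a double bond to C1, and an aldehyde at C3, which keeps its hydrogen and is doubly bonded to O8. Across the new double bond, O6 and C3 stand cis as drawn. On geometries from B3LYP-D3(BJ)/def2-SVP throughout: electronic energies in the gas phase, with barriers from the reactant at its lowest located minimum. This step's barrier is 22.7 kcal/mol at M06-2X/def2-TZVP and 20.0 kcal/mol at ωB97M-V/def2-TZVP: it moves by -2.7 kcal/mol. That move has a median of -2.2 kcal/mol in its class (208 steps computed alike) and runs from -2.6 kcal/mol to -1.7 kcal/mol in eight of ten: this step lies under the lower end of that span. For a next step of this class computed alike: add the class's median to the barrier at M06-2X/def2-TZVP and allow for 0.5 kcal/mol: in eight of ten or more of these steps the sum lay that near the barrier at ωB97M-V/def2-TZVP. For this step too the sum came within the allowance: 20.5 kcal/mol, 0.5 kcal/mol from its barrier at ωB97M-V/def2-TZVP; that allowance is the span's longer side: a step can lie beyond the nearer end of the span and within the allowance; taken as it is, the barrier at M06-2X/def2-TZVP misses that at ωB97M-V/def2-TZVP by 2.7 kcal/mol; this step is one of the 208 steps counted.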